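Two bonds have to be made in `C[CH:8]=[N+:7]=[N-:5].C/[CH:9]=[CH:1]\C=O>>C[C@H:8]1[N:7]=[N:5][C@@H:1](C=O)[C@H:9]1C`: C8-C9 and N5-C1. Alongside them, C8-N7 drops to a single bond and C9-C1 drops to a single bond, and no bond is drawn as breaking outright. One reactant, `C[CH:8]=[N+:7]=[N-:5]`, has its reacting unit in the row C8, N7, N5: C8 carries a methyl group and a hydrogen, N7 in the middle bears the formal positive charge, and N5 at the end of the row bears the formal negative charge. The other reactant, `C/[CH:9]=[CH:1]\C=O`, holds the double bond C9-C1; C9 carries a methyl group, C1 carries the aldehyde group, and these two substituents are drawn cis. Each end of the row meets one end of the double bond: C8 goes to C9, and N5 goes to C1. The product `C[C@@H:9]1[C@H:1](C=O)[N:5]=[N:7][C@@H:8]1C` carries a five-membered ring with two adjacent nitrogen atoms, an aldehyde group and two methyl groups. Read around that ring as drawn, the atoms run C8, N7, N5, C1, C9 and back to C8, and C8, C9 and C1 are drawn as stereocentres.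

The step drawn here, read from left to right, is a 1,3-dipolar cycloaddition of a diazo compound to an alkene.

In what comes next, here the level is B3LYP-D3(BJ)/def2-SVP in the gas phase, energies are told in electronic energy and a barrier is measured from the complex of the two partners, save where something else is named. Likewise, by bond order is meant the Wiberg bond order in the IAO basis, by charge the IAO charge. The path runs in one stage. At the transition state the reacting atoms form a ring of five atoms, and the carbonyl group on C1 is s-cis. Where does the transition state lie along the path? The transition state lies at 35% of the stretch of the path in which the bonds change. The distances to read at this saddle point are C8-C9 and N5-C1. 35% into the stretch of the path in which the bonds change, the electronic energy at B3LYP-D3(BJ)/def2-SVP in the gas phase stands at 12.0 kcal/mol above the complex of the two partners; C8-C9 is 2.16 Å long (bond order 0.40), N5-C1 is 2.49 Å long (0.19). The climb comes out as a barrier of 12.0 kcal/mol in electronic energy above the complex of the two partners at B3LYP-D3(BJ)/def2-SVP in the gas phase. Beside it stands a barrier of 14.0 kcal/mol in electronic energy above the complex of the two partners at ωB97M-V/def2-TZVP//B3LYP-D3(BJ)/def2-SVP in the gas phase.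

How far have the two forming bonds come at this saddle point? Early or late is judged here by the bond orders: on average the two forming bonds have come 30% of their way at the transition state (early under 40%, late over 60%), which makes it early; the place on the way, in per cent of the stretch, is a second measure. Which of the two has come further? At the transition state, C8-C9 is further along than N5-C1. Do the two bonds change together or one after the other? Along the path C8-C9 changes before N5-C1. At what place on the stretch is each of them half changed? C8-C9 is half changed at 40% of the stretch of the path in which the bonds change, and N5-C1 is half changed at 64% of that stretch.

Attention now turns to N5-C1, the new bond at the carbon that bears the aldehyde group. 96% into the stretch of the path in which the bonds change, the electronic energy at B3LYP-D3(BJ)/def2-SVP in the gas phase stands at 17.6 kcal/mol below the complex of the two partners; C8-C9 is 1.57 Å long (bond order 0.95), N5-C1 is 1.71 Å long (0.82). From the point at 96% of that stretch the energy has 4.4 kcal/mol yet to fall to the minimum at the product end of the path. The step carries a -22.0 kcal/mol reaction energy in electronic energy between the minima at the two ends of the path at B3LYP-D3(BJ)/def2-SVP in the gas phase. B3LYP-D3(BJ)/def2-SVP puts this step's reaction energy too high: on the same geometries ωB97M-V/def2-TZVP gives -30.5 kcal/mol.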